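`CO[c:2]1[cH:5][cH:7]o[cH:8]1.C[CH:3]=[O:1]>>CO[C:2]1=[CH:5][C@H:7]2O[C@@H:8]1[O:1][C@@H:3]2C`

`CO[c:2]1[cH:5][cH:7]o[cH:8]1.C1CC1[CH:3]=[O:1]>>CO[C:2]1=[CH:5][C@H:7]2O[C@@H:8]1[O:1][C@@H:3]2C1CC1`

The two reactions drawn here belong to one class: read from left to right, each is a hetero-Diels-Alder reaction of a diene with a heterodienophile.

The methyl member has a methyl group on C3 and the cyclopropyl member has a cyclopropyl ring there; that's the one change, and the rest of the drawing is shared. The diene in both is a furan: a five-membered ring with its oxygen between C7 and C8, C5 and C2 as the other two ring carbons, and a methoxy group on C2. The heterodienophile is an aldehyde, with C3 double-bonded to O1 and a hydrogen on C3 beside the varied group. Two bonds form, C7-C3 and C8-O1. Nothing is drawn as breaking outright. C3-O1 drops to a single bond, C7-C5 and C2-C8 each drop to a single bond, and C5-C2 rises to a double bond. The varied group sits directly on C3, a reacting atom that gains a bond, the new one to C7. Each product is a bridged bicycle with C7 and C8 as bridgeheads, linked by the old furan oxygen, by C5 and C2, and by C3 and O1. The methoxy group ends up on the alkene carbon C2, and C3 keeps its hydrogen and the varied group.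

A gap is called only where it is larger than 1.0 kcal/mol; electronic energy and the gas phase apply to every barrier here; the energies at both levels rest on the geometries optimised at B3LYP-D3(BJ)/def2-SVP; both members' barriers are counted from the separated molecules.

The methyl member comes to a barrier of 30.1 kcal/mol at B3LYP/def2-SVP, the cyclopropyl member to one of 33.0 kcal/mol: the two lie 2.9 kcal/mol apart, and the methyl member has the lower barrier.

The barriers at B3LYP-D3(BJ)/def2-SVP are 24.2 kcal/mol for the methyl member and 26.9 kcal/mol for the cyclopropyl member; the gap is 2.7 kcal/mol, and the lower barrier is the methyl member's.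

The barriers move by -5.9 kcal/mol for the methyl member and by -6.1 kcal/mol for the cyclopropyl member between B3LYP/def2-SVP and B3LYP-D3(BJ)/def2-SVP; taken as the cyclopropyl member's barrier less the methyl member's, the gap is +2.9 kcal/mol at B3LYP/def2-SVP and +2.7 kcal/mol at B3LYP-D3(BJ)/def2-SVP, a move of 0.2 kcal/mol.

Among 509 counted pairs that 516 reactions of the class form, a gap moves by 0.3 kcal/mol in the median where a barrier moves by 7.2 kcal/mol (sizes alone), and by 0.8 kcal/mol or less in eight pairs of ten; where the gap is called at B3LYP/def2-SVP, in 349 pairs, the order holds at B3LYP-D3(BJ)/def2-SVP in 322, turns in 2 and is too close to call in 25; the count takes in this pair too.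

With a further pair of the class in view, the gap at B3LYP-D3(BJ)/def2-SVP is usually found within 0.8 kcal/mol of the gap at B3LYP/def2-SVP; a barrier by itself moves by 7.2 kcal/mol in the median, at least twice as far as a gap (0.3 kcal/mol); these numbers are on the change of level alone, not on how true either level is.

Here the gap moves by 0.2 kcal/mol, which is within the allowance of 0.8 kcal/mol; and the order stands: the lower barrier is the methyl member's at B3LYP/def2-SVP and at B3LYP-D3(BJ)/def2-SVP.

How often such an estimate holds was counted on some computed cases of the class; for further cases it may hold less often.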